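Look at `CC[C:3]#[N+:7][N-:6]/[C:9](C1CC1)=[N:5]/C>>CC[c:3]1[n:7][n:6][c:9](C2CC2)[n:5]1C`: the bond to make is C3-N5, and no bond is marked to break. As drawn, from left to right, this step is a ring closure of an N-imidoyl nitrile imine to a 4H-1,2,4-triazole.

Now read the reactant along its chain. C3 carries the ethyl group and is triply bonded to N7. N7 is joined to N6, and N6 to C9. C9 carries the cyclopropyl group and is doubly bonded to N5, and N5 carries the methyl group. So the two atoms at the ends of this chain are the two that join. The product holds a five-membered ring, with the ethyl and cyclopropyl groups on its carbons and the methyl group on the nitrogen between them.

What else do you have to watch? In the reactant, C3-N7 is drawn triple, N6-C9 single and C9-N5 double, and in the product each of these stands in the ring. So you have some open questions. How far has the new bond come at the saddle point? What has happened to those drawn bonds there? What charge do the two ends of the new bond carry on the way? And how high is the climb?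

By bond order is meant the Wiberg bond order in the IAO basis, by charge the IAO charge, at B3LYP-D3(BJ)/def2-SVP. Start with the new bond. The saddle point has C3-N5 measuring 2.51 Å at the transition state, with a C3-N5 bond order of 0.17. In the finished ring you find C3-N5 measuring 1.38 Å at the product end of the path. How far along is that? C3-N5 has covered 10% of the way to its product bond order at the transition state. The saddle point is early.

Turn now to the bonds of the chain. The same structure shows a C3-N7 bond order of 2.24 at the transition state, an N6-C9 bond order of 1.13 and a C9-N5 bond order of 1.70.

What about the charges on the two ends of the new bond? At the carbon end, C3 has a charge of 0.05 e on C3 at the reactant end of the path and a charge of 0.11 e on C3 at the transition state. At the nitrogen end, N5 has a charge of -0.37 e on N5 at the reactant end of the path and a charge of -0.36 e on N5 at the transition state.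

What is the shape of the route from reactant to ring? The path runs in one stage.

That leaves the energies. Unless something else is named, barriers are counted from the minimum at the reactant end of the path and given in free energy (low modes after Grimme, 1 M), in the gas phase, at ωB97M-V/def2-TZVP//B3LYP-D3(BJ)/def2-SVP. How high is the climb? The calculation gives a 3.3 kcal/mol barrier in free energy (low modes after Grimme, 1 M) above the minimum at the reactant end of the path at ωB97M-V/def2-TZVP//B3LYP-D3(BJ)/def2-SVP in the gas phase. And where does the step end? It ends with a reaction energy of -60.0 kcal/mol in free energy (low modes after Grimme, 1 M) between the minima at the two ends of the path at ωB97M-V/def2-TZVP//B3LYP-D3(BJ)/def2-SVP in the gas phase.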